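Begin with what the forecaster could see: the structures, the bonds that change, the level, the medium and the question. It saw no number from the calculation. You have the same drawing in front of you: `c1cccc(CO[CH2:1][C@H:9]([O:7][C:8](C)=[O:2])CNCc2occc2)c1>>[O:7]=[C:8](C)[OH:2].c1c(occ1)CNC/[CH:9]=[CH:1]/OCc1ccccc1`. Read left to right, the step is a loss of acetic acid from an acetate.

Read the drawing with me. C8 carries O2 and O7, and O7 links the acetyl unit to C9. C9 bears the arm with the amine nitrogen. Its neighbour C1 carries H1 and the benzyloxy oxygen. Which bonds change? O2-H1 forms, O7-C9 breaks and C1-H1 breaks. C8-O2 becomes single, while C8-O7 and C9-C1 each rise to a double bond. In the product the former H1 sits on O2.

What did the forecaster make of this? The forecaster pictured a single concerted act, with O2 reaching back across a ring to take H1 from C1. It reasoned that in the gas phase the charge separation had to be carried within that ring. The forecaster expected strong asynchrony, with C9 taking on some cationic character and the acetate unit some anionic character.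

What should help or hurt C9? The forecaster judged that a secondary C9 would help somewhat. It argued that the aminomethyl arm and the benzyloxy-bearing C1 would disfavour positive charge at C9. The benzyloxy oxygen should make H1 slightly more acidic and should pay back part of that penalty. It should also conjugate with the forming double bond. The forecaster expected the free energy correction to be small because the ring would be tight. It concluded that the penalty and the payback would together fix the barrier. For the geometry it expected a clearly stretched O7-C9. The forecaster pictured C1-H1 as stretched too, with H1 between C1 and O2.

Now turn to the calculation. A word on conventions comes before any number: the scale is gas-phase free energy (298 K, 1 atm, low modes after Grimme), from the path's first minimum. Behind the energies and geometries stands a neural network potential, OrbMol v2. The potential imitates ωB97M-V/def2-TZVPD. The electronic energies were corrected by a small network taught on like steps at the potential's target DFT level.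

What is the balance of the step? You get a 0.7 kcal/mol reaction energy between the path's two minima, with the products still together as one complex. And how high is the step itself? The calculation yields a 41.9 kcal/mol barrier. The blind guess of 46.0 kcal/mol for the barrier lies 4.1 kcal/mol over the calculated value. The barrier is that of one starting conformer.

On to the geometry. Take O7-C9, one of the bonds that break. Here you read an O7-C9 distance of 1.46 Å at the path's reactant end and an O7-C9 distance of 2.15 Å in the transition state. The forecast of 2.10 Å for O7-C9 is 0.05 Å shorter than the calculated value.

What about the new partner of H1? The saddle point has O2-H1 measuring 1.41 Å at the saddle point, against an O2-H1 distance of 0.98 Å at the path's end.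

How far has each bond come? For that you need one more convention: the bond orders are Wiberg's, computed with GFN2-xTB. The bonds that form or break show O2-H1 with a bond order of 0.29 at the saddle point, O7-C9 with a bond order of 0.23 and C1-H1 with a bond order of 0.50. Beside them stand C8-O2 with a bond order of 1.40, C8-O7 with a bond order of 1.51 and C9-C1 with a bond order of 1.36.

One length remains, on the carbon side of the transfer. Here the optimised structures have C1-H1 measuring 1.09 Å at the path's start and a C1-H1 distance of 1.26 Å at the saddle point. The forecast of 1.30 Å for C1-H1 is 0.04 Å longer than the calculated value. The drawing leaves out a hydrogen bond from a hydrogen on nitrogen to O2, present at the start. Thermal terms come from the uncorrected potential.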